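Let us begin with what the two paths share: the same two molecules on the board, `C[N+:1](=[CH2:6])[N-:7]C(=O)C(F)(F)F` and `FC(F)(F)[C:5]#[CH:2]`. One molecule has N1 between the methylene carbon C6 and N7, with a methyl group also on N1 and the trifluoroacetyl group on N7. As drawn, N1 bears a formal positive charge and N7 a formal negative charge. The other molecule has a triple bond between C5 and C2, with the trifluoromethyl group on C5 and a hydrogen on C2.

Whichever way these two meet, two new bonds form, one from C6 and one from N7, and each goes to a carbon of the triple bond. The C6-N1 bond drops to a single bond, and the triple bond is drawn as a double bond in both products. Each product holds a five-membered ring.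

The fork lies in which carbon goes to which end. One path joins C6 to C2 and N7 to C5: `C[N+:1](=[CH2:6])[N-:7]C(=O)C(F)(F)F.FC(F)(F)[C:5]#[CH:2]>>C[N:1]1[CH2:6][CH:2]=[C:5](C(F)(F)F)[N:7]1C(=O)C(F)(F)F`. Here the carbon with the trifluoromethyl group ends up bonded to nitrogen, and we call this the substituted carbon at nitrogen path. The other joins C6 to C5 and N7 to C2: `C[N+:1](=[CH2:6])[N-:7]C(=O)C(F)(F)F.FC(F)(F)[C:5]#[CH:2]>>C[N:1]1[CH2:6][C:5](C(F)(F)F)=[CH:2][N:7]1C(=O)C(F)(F)F`. Here that same carbon ends up bonded to C6, and we call this the substituted carbon at carbon path.

We have three questions for the board. How long are the two new bonds at each transition state? How high is each barrier? And where do the two transition states differ? One note on terms before we go on: the bond orders are of Wiberg's kind, in the IAO basis and the charges are IAO charges, at B3LYP-D3(BJ)/def2-SVP.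

Take the path that puts C5 on N7. Here the new bonds stand at 2.16 Å for C6-C2 and 2.40 Å for N7-C5 at the transition state of the substituted carbon at nitrogen path. Now the path that puts C5 on C6. There we read 2.27 Å for C6-C5 and 2.27 Å for N7-C2 at the transition state of the substituted carbon at carbon path, and at the transition state of the substituted carbon at carbon path, C6-C5 and N7-C2 are about equally far along. As for the place of these structures along the way, the transition state is early in both paths.

Now for the heights. What follows is electronic energy at ωB97M-V/def2-TZVP on geometries from B3LYP-D3(BJ)/def2-SVP in the gas phase, with each barrier counted from the separated molecules, wherever nothing else is named. Setting the two paths side by side, going from the substituted carbon at carbon path to the substituted carbon at nitrogen path raises the barrier in electronic energy above the separated molecules at ωB97M-V/def2-TZVP//B3LYP-D3(BJ)/def2-SVP in the gas phase by 6.5 kcal/mol, from 7.7 kcal/mol to 14.2 kcal/mol. With both barriers on the board, the substituted carbon at carbon path is favoured over the substituted carbon at nitrogen path, of the paths computed.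

Next we look at the two products. The reaction energy in electronic energy between the separate, relaxed molecules of the two sides at ωB97M-V/def2-TZVP//B3LYP-D3(BJ)/def2-SVP in the gas phase on the substituted carbon at nitrogen path, -60.5 kcal/mol, is higher than that on the substituted carbon at carbon path, -65.8 kcal/mol.

Back at the transition states, what of the two atoms at the ends of the first molecule's reacting unit? The two paths are about the same in the charge on C6 and the charge on N7, all at the transition state. We turn then to the carbons of the former triple bond. On the path that puts C5 on N7, we read -0.20 e on C2 at the transition state of the substituted carbon at nitrogen path and -0.05 e on C5. On the path that puts C5 on C6, we read -0.16 e on C5 at the transition state of the substituted carbon at carbon path and -0.10 e on C2.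

Two barriers remain for the board: the barrier in electronic energy above the separated molecules at B3LYP-D3(BJ)/def2-SVP in the gas phase on the substituted carbon at carbon path, 1.8 kcal/mol, is lower than that on the substituted carbon at nitrogen path, 7.9 kcal/mol.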